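The forecaster thought at once of a carbon walking along a chain. I follow that thought before I look at any number.

I start from `[H]/N=[C:6](/[CH:7]=[C:4](N)N)[CH2:1]N`. C1 is a methylene carbon with an amino group. It is bonded to C6, the imine carbon. C6 is bonded to C7, and C7 is double-bonded to C4, which carries two amino groups. The product is `N=[C:6]=[CH:7][C:4](N)(N)[CH2:1]N`. There C1 is attached to C4. So C1-C6 breaks and C1-C4 forms. C6-C7 rises to a double bond. C4-C7 drops to a single bond. The reacting atoms C1, C6, C7 and C4 make a ring of four atoms at the transition state.

Now the forecaster's reasoning. The forecaster pictured a migrating carbon bridging both ends of the three-carbon unit. It reasoned that keeping overlap with both ends at once would be difficult, so the barrier should be high. The forecaster argued, mistakenly, that the two amino groups should make C4 nucleophilic, when in fact they make the far alkene carbon, C7, nucleophilic. It thought that the nitrogen on C1 could support positive character on the migrating carbon. The forecaster assumed that the imine nitrogen would take up the electrons left at C6. It concluded that this polarisation should bring the barrier below that of a plain hydrocarbon shift. The forecaster judged the product, a cumulated system beside a saturated carbon with two amino groups, to be disfavoured against the conjugated reactant. It inferred that the transition state would therefore be late. The new bond was expected to be the shorter of the two at that point, and the old bond was expected to be somewhat longer.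

I turn to the geometry. I take the breaking bond as my starting question. The optimised reactant has C1-C6 at 1.53 Å at the reactant end of the path. At the saddle point I find C1-C6 at 2.27 Å at the transition state. The forecast of 2.20 Å for C1-C6 was 0.07 Å too short, which counts as a hit.

Next the forming bond. How close has C1 come to C4? The saddle point shows C1-C4 at 2.46 Å. On this distance, the forecast of 2.05 Å for C1-C4 was 0.41 Å too short. For reference, the finished bond is C1-C4 at 1.55 Å at the product end of the path.

Lengths are one measure. Bond orders are another, and I need a convention for them: the bond orders are of Wiberg's kind, in the IAO basis and the charges are IAO charges, at B3LYP-D3(BJ)/def2-SVP. For the old bond, C1-C6 stands at 68% of its change in bond order at the transition state. For the new one, C1-C4 stands at 26% of its change in bond order. I commit to the sequence: along the path C1-C4 lags behind C1-C6. The chain itself carries a bond order of 1.60 for C6-C7 at the transition state and a bond order of 1.06 for C4-C7.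

Where does the saddle point stand along the path? I take the mean of the two bonds: the two forming and breaking bonds have made 47% of their change in bond order on average. As to its position, the blind forecast that the transition state would be late does not hold: the transition state is central.

I also check the migrating carbon's charge. The calculation assigns a charge of -0.16 e on C1 at the reactant end of the path and then a charge of -0.38 e on C1 at the transition state. C1 becomes more negative, so the guess of positive character on the migrating carbon does not hold.

What remains is the height of the climb. I fix the convention before I name an energy: unless something else is named, an energy here is an electronic energy at ωB97M-V/def2-TZVP on geometries from B3LYP-D3(BJ)/def2-SVP in the gas phase, and a barrier is counted from the minimum at the reactant end of the path. The product minimum lies at a reaction energy in electronic energy between the minima at the two ends of the path at ωB97M-V/def2-TZVP//B3LYP-D3(BJ)/def2-SVP in the gas phase that comes to 22.7 kcal/mol. I look at the geometry level, which has a 79.1 kcal/mol barrier in electronic energy above the minimum at the reactant end of the path at B3LYP-D3(BJ)/def2-SVP in the gas phase. A second functional on the same structures yields an 83.7 kcal/mol barrier in electronic energy above the minimum at the reactant end of the path at M06-2X/def2-TZVP//B3LYP-D3(BJ)/def2-SVP in the gas phase. The value I settle on is an 83.4 kcal/mol barrier in electronic energy above the minimum at the reactant end of the path at ωB97M-V/def2-TZVP//B3LYP-D3(BJ)/def2-SVP in the gas phase. The blind forecast of 47.0 kcal/mol for the barrier in electronic energy above the minimum at the reactant end of the path at ωB97M-V/def2-TZVP//B3LYP-D3(BJ)/def2-SVP in the gas phase was 36.4 kcal/mol too low.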